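Take your pencil, everyone, and look at a ring of six reacting atoms, the one that exists at the saddle point of this reaction: `C[C:4](C)=[CH2:5].N[CH:1](N)[CH3:9]>>N[C:1](N)=[CH2:9].C[CH:4](C)[CH3:5]`. Walk round that ring and you meet C4, H1, C1, C9, H9 and C5. What changes along the way? Two bonds break, H1-C1 and H9-C9, and two form, C4-H1 and C5-H9. C1-C9 rises to a double bond, and C4-C5 drops to a single bond. Read it from the structures: the molecule with the two amino groups on C1 gives up two hydrogens, and the carbons of the double bond in `C=C(C)C` take them up.

Where do the geometries come from? The saddle point and the minima on both sides were optimised at B3LYP-D3(BJ)/def2-SVP, and every other level you meet today is a single point on those geometries. You now have three questions to keep in mind. How high is the barrier of this hydrogen exchange? What number does each level put on it? And what is the energy of the whole step?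

Let us take the barrier. Barriers are counted from the separated molecules; unless something else is named they are given in electronic energy, in the gas phase, at B3LYP-D3(BJ)/def2-SVP. Your starting figure for this saddle point is a barrier in electronic energy above the separated molecules at B3LYP-D3(BJ)/def2-SVP in the gas phase that comes to 43.4 kcal/mol. What comes next on your list? Next comes a barrier in electronic energy above the separated molecules at B3LYP/def2-SVP//B3LYP-D3(BJ)/def2-SVP in the gas phase that comes to 50.3 kcal/mol. Now for the two remaining names, each with its own basis set. The calculation offers a barrier in electronic energy above the separated molecules at M06-2X/def2-TZVP//B3LYP-D3(BJ)/def2-SVP in the gas phase that comes to 54.0 kcal/mol. The list of barriers closes with a barrier in electronic energy above the separated molecules at ωB97M-V/def2-TZVP//B3LYP-D3(BJ)/def2-SVP in the gas phase that comes to 54.4 kcal/mol.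

What about the whole step, from one side of the arrow to the other? Again you begin with the geometry's own level, which has a -9.7 kcal/mol reaction energy in electronic energy between the separate, relaxed molecules of the two sides at B3LYP-D3(BJ)/def2-SVP in the gas phase. Beside it, write down a -9.6 kcal/mol reaction energy in electronic energy between the separate, relaxed molecules of the two sides at B3LYP/def2-SVP//B3LYP-D3(BJ)/def2-SVP in the gas phase. Your third entry is a -8.2 kcal/mol reaction energy in electronic energy between the separate, relaxed molecules of the two sides at M06-2X/def2-TZVP//B3LYP-D3(BJ)/def2-SVP in the gas phase. Your fourth entry is a -8.0 kcal/mol reaction energy in electronic energy between the separate, relaxed molecules of the two sides at ωB97M-V/def2-TZVP//B3LYP-D3(BJ)/def2-SVP in the gas phase.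

Now go back to the barriers, in the same order of names, and ask how far each one lies from your starting figure. In electronic energy in the gas phase, the change from B3LYP-D3(BJ)/def2-SVP to B3LYP/def2-SVP//B3LYP-D3(BJ)/def2-SVP raises the barrier, counted from the separated molecules, by 6.9 kcal/mol. And the third name on your list? In electronic energy in the gas phase, the change from B3LYP-D3(BJ)/def2-SVP to M06-2X/def2-TZVP//B3LYP-D3(BJ)/def2-SVP raises the barrier, counted from the separated molecules, by 10.7 kcal/mol. And the fourth? In electronic energy in the gas phase, the change from B3LYP-D3(BJ)/def2-SVP to ωB97M-V/def2-TZVP//B3LYP-D3(BJ)/def2-SVP raises the barrier, counted from the separated molecules, by 11.1 kcal/mol.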